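`F[C@@H:6]1[CH2:3][C:5](c2ccccc2)=[N:1]1>>F/[CH:6]=[N:1]\[C:5](c1ccccc1)=[CH2:3]`

`c1ccc([C:5]2=[N:1][C@H:6](C3CC3)[CH2:3]2)cc1>>c1ccc([C:5](/[N:1]=[CH:6]\C2CC2)=[CH2:3])cc1`

The pair shown is made of two reactions of a single class: each time, from left to right as drawn, a four-electron ring opening of a 1-azetine.

The fluoro member and the cyclopropyl member share the labelled atoms N1, C3, C5 and C6, and in both a phenyl group stands on C5 on each side of the arrow. The left-hand side of each reaction is a four-membered ring with one carbon-nitrogen double bond. Around that ring, N1 is joined to C5 by the double bond, C5 to the methylene carbon C3, C3 to C6, and C6 back to N1. The right-hand side of each reaction is an open chain with a methylene end at C3, running through C5 and N1 to C6. C3-C6 breaks, so the ring is gone. C3-C5 rises to a double bond, N1-C6 rises to a double bond, and C5-N1 drops to a single bond. The one group that is changed stands on C6: a fluorine atom in the fluoro member, a cyclopropyl ring in the cyclopropyl member. On the left-hand side, C6 is a ring carbon bearing this group and one hydrogen. On the right-hand side, C6 is the chain end bearing the same two. The group therefore sits directly on an atom whose bonds change.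

Only the kind of energy changes; level and medium stay B3LYP-D3(BJ)/def2-SVP and the gas phase; one definition serves both members: right-hand side less left-hand side, taken between the reactant and the product, each at its lowest located minimum; reactants and products keep the structures optimised at B3LYP-D3(BJ)/def2-SVP, where their harmonic frequencies are computed as well; a difference of 1.0 kcal/mol or less is too close to call; above that, the lower reaction energy is the more negative or less positive one; the zero-point-corrected energy of a molecule is its electronic energy together with what its harmonic vibrations hold at absolute zero.

In electronic energy the reaction energy of the fluoro member is -5.7 kcal/mol and that of the cyclopropyl member -4.6 kcal/mol; the difference comes to 1.1 kcal/mol, and the lower value belongs to the fluoro member.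

Taken in the zero-point-corrected energy, the reaction energy is -6.6 kcal/mol in the fluoro member's case and -5.3 kcal/mol in the cyclopropyl member's: a difference of 1.3 kcal/mol, and the fluoro member lies lower.

Run the cyclopropyl member's reaction forwards and the fluoro member's backwards, on paper: the energy of that exchange is the cyclopropyl member's reaction energy less the fluoro member's.

Between electronic energy and the zero-point-corrected energy the shifts in reaction energy are -0.9 kcal/mol for the fluoro member, -0.7 kcal/mol for the cyclopropyl member; that takes the difference from +1.1 kcal/mol to +1.3 kcal/mol: a change of 0.2 kcal/mol.

For this class the count runs over 313 pairs, which draw on 264 reactions: a reaction energy shifts by 0.9 kcal/mol in the median, a difference by 0.2 kcal/mol (sizes only); eight in ten differences change by 0.3 kcal/mol at most; of 232 pairs with a lower member in electronic energy, that member is still the lower in the zero-point-corrected energy in 228, the other one in none, and the call is too close in 4; the pairs counted for the class include this pair.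

For a pair of the class that was not counted, the difference in electronic energy is kept as the estimate in the zero-point-corrected energy, with 0.3 kcal/mol either way covering eight cases out of ten; the lower member stays the lower in 228 of 232 pairs that can be ranked; a difference changes by 0.2 kcal/mol in the median, a reaction energy on its own shifts by 0.9 kcal/mol: at least twice as much; what is measured is the change of the kind of energy, not the error of the harmonic treatment.

This pair's own difference changes by 0.2 kcal/mol between the two settings, within the rule's 0.3 kcal/mol; the fluoro member stays the lower member, in electronic energy and in the zero-point-corrected energy.

How often such an estimate holds was counted on some computed cases of the class; for further cases it may hold less often.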